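Question: for the step `C[NH:7][C:8](=O)[N:2]=[C:1](N)N>>C[NH:7][C:1](N)(N)[N:2]=[C:8]=O`, what did a forecast made from the structures alone expect of the barrier and of the transition state, and what does the calculation give?

The forecaster could see the two drawn structures, the list of bonds that change, and the level and medium that were asked for. It could see no energy, no length and no bond order from the calculation. The reactant `C[NH:7][C:8](=O)[N:2]=[C:1](N)N` carries a methylamino nitrogen, N7, on the carbonyl carbon C8. C8 is joined through N2 to C1, and C1 bears two amino groups. In the product `C[NH:7][C:1](N)(N)[N:2]=[C:8]=O` the methylamino nitrogen stands on C1, and the N2 and C8 atoms belong to an isocyanate group. Two bonds carry the event as drawn. N7-C1 forms. N7-C8 breaks. The four atoms N7, C8, N2 and C1 make up a ring of four atoms at the transition state.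

The forecaster reasoned that a shift through four centres should be costly in itself. It thought that the lone pair of N7 would be tied up with the carbonyl group, so that N7 should be a weak nucleophile toward C1. It argued that the two amino groups on C1 would push electron density onto that carbon, so that C1 should be a reluctant electrophile. The forecaster held that both effects should add to the barrier. It expected the product to lie above the reactant, and it concluded that the transition state should therefore look like the product. The forecaster pictured the new bond from N7 to C1 as close to complete at the saddle point, though still expected to exceed an ordinary single bond between carbon and nitrogen in length. It expected the old bond from N7 to C8 to be stretched a long way, and it thought that the departing isocyanate would make this release easy once the ring had closed. From these four considerations the forecaster expected a high barrier.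

Now the calculation, geometry before energy. The saddle point located on this path has N7-C1 at 1.76 Å and N7-C8 at 1.59 Å at the transition state. For reference at the two ends, the calculation gives N7-C8 at 1.39 Å at the reactant end of the path and N7-C1 at 1.46 Å at the product end of the path. Set side by side, N7-C1 at the transition state, 1.76 Å, is longer than N7-C8, 1.59 Å.

How far has each bond come? A word on the measures used: the bond orders are of Wiberg's kind, in the IAO basis and the charges are IAO charges, at B3LYP-D3(BJ)/def2-SVP. The calculation gives an N7-C1 bond order of 0.58 at the transition state and an N7-C8 bond order of 0.72. Expressed as progress, N7-C1 stands at 60% of its change in bond order, while N7-C8 stands at 36% of its change in bond order. As for the sequence, at the transition state, N7-C1 is further along than N7-C8. For the pair as a whole, on average the two forming and breaking bonds stand at 48% of their change in bond order at the transition state. The two bonds of the N2 bridge respond as well, and the calculation finds a C1-N2 bond order of 1.06 and a C8-N2 bond order of 1.44. The migrating nitrogen is found as N7 with a charge of -0.37 e at the reactant end of the path and as N7 with a charge of -0.28 e at the transition state.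

The energies need their convention stated: what follows is electronic energy at ωB97M-V/def2-TZVP on geometries from B3LYP-D3(BJ)/def2-SVP in the gas phase wherever nothing else is named, with each barrier counted from the minimum at the reactant end of the path. The calculation gives a reaction energy of 16.5 kcal/mol in electronic energy between the minima at the two ends of the path at ωB97M-V/def2-TZVP//B3LYP-D3(BJ)/def2-SVP in the gas phase. For the height of the saddle point, the same saddle point gives a barrier in electronic energy above the minimum at the reactant end of the path in the gas phase of 39.2 kcal/mol at B3LYP-D3(BJ)/def2-SVP, 39.1 kcal/mol at M06-2X/def2-TZVP and 37.5 kcal/mol at ωB97M-V/def2-TZVP.

The verdicts follow, item by item. On the forming bond, the blind forecast of 1.62 Å for N7-C1 at the transition state came out 0.14 Å too short, which counts as a hit. On the breaking bond, the forecast of 1.90 Å for N7-C8 came out 0.31 Å too long. On the place of the saddle point along the path, the blind forecast that the transition state would be late does not hold: this is a central transition state. On the energy, the blind forecast of 44.0 kcal/mol for the barrier in electronic energy above the minimum at the reactant end of the path at ωB97M-V/def2-TZVP//B3LYP-D3(BJ)/def2-SVP in the gas phase came out 6.5 kcal/mol too high.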